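`[CH:5]#[N+:7][O-:2].CC[C:9](C)=[CH2:4]`

Let us begin with the bonds. C5-C4 forms and O2-C9 forms; those are the two new bonds. In the drawn structures the triple bond C5-N7 drops to a double bond, and the double bond C4-C9 drops to a single bond. We write the whole step on the board as `[CH:5]#[N+:7][O-:2].CC[C:9](C)=[CH2:4]>>CC[C@@:9]1(C)[O:2][N:7]=[CH:5][CH2:4]1`.

Now the two molecules. One is `[CH:5]#[N+:7][O-:2]`, three heavy atoms in a row, with a formal positive charge on N7 and a formal negative charge on O2. Its partner is the alkene `CC[C:9](C)=[CH2:4]`, where C4 is the methylene end and C9 carries a methyl group and an ethyl group. C5 meets C4, and O2 meets C9. The product `CC[C@@:9]1(C)[O:2][N:7]=[CH:5][CH2:4]1` is a five-membered ring, and C9 in it is a stereocentre bonded to four different neighbours.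

At the saddle point the reacting atoms C5, N7, O2, C9 and C4 form a ring of five atoms. The saddle point and the minima on both sides of it were optimised at B3LYP-D3(BJ)/def2-SVP; each of the other levels is a single point on those geometries.

What do we want to know? How high is the barrier at the geometry's own level? What does each of the two other levels give for the very same saddle point? And by how much does each of them differ from the starting number?

Before any energy goes on the board, we fix our convention: what follows is electronic energy at B3LYP-D3(BJ)/def2-SVP in the gas phase wherever nothing else is named, with each barrier counted from the separated molecules.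

For the barriers, in the order in which we have the levels on the board, the barrier in electronic energy above the separated molecules in the gas phase, always with the saddle point and the minima on both sides as optimised at B3LYP-D3(BJ)/def2-SVP, comes to 9.5 kcal/mol at B3LYP-D3(BJ)/def2-SVP, 14.2 kcal/mol at M06-2X/6-311+G(d,p) and 16.5 kcal/mol at M06-2X/def2-TZVP.

The reaction energies get their own corner. At the geometry's own level we find a reaction energy of -45.8 kcal/mol in electronic energy between the separate, relaxed molecules of the two sides at B3LYP-D3(BJ)/def2-SVP in the gas phase. Next to it we write a reaction energy of -51.7 kcal/mol in electronic energy between the separate, relaxed molecules of the two sides at M06-2X/6-311+G(d,p)//B3LYP-D3(BJ)/def2-SVP in the gas phase. The third entry is a reaction energy of -48.7 kcal/mol in electronic energy between the separate, relaxed molecules of the two sides at M06-2X/def2-TZVP//B3LYP-D3(BJ)/def2-SVP in the gas phase.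

Now the shifts of the barrier against the geometry's own level, in the same order. In electronic energy in the gas phase, the change from B3LYP-D3(BJ)/def2-SVP to M06-2X/6-311+G(d,p)//B3LYP-D3(BJ)/def2-SVP raises the barrier, counted from the separated molecules, by 4.7 kcal/mol. In electronic energy in the gas phase, the change from B3LYP-D3(BJ)/def2-SVP to M06-2X/def2-TZVP//B3LYP-D3(BJ)/def2-SVP raises the barrier, counted from the separated molecules, by 7.0 kcal/mol.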